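The bonds to be made and broken are read off the labels of `[CH3:3][OH:9].FC(F)C[CH:5]=[O:8]>>[CH2:3]=[O:9].FC(F)C[CH2:5][OH:8]`: H3-C5 and H9-O8 form, H3-C3 and O9-H9 break. The step drawn here, read from left to right, is an uncatalysed transfer of two hydrogens from an alcohol to a carbonyl group.

What is the alcohol? It is methanol. C3 is its one carbon, and it carries three hydrogens, H3 among them, as well as the oxygen O9. O9 carries H9 and is joined to C3.

What is the carbonyl partner? It is an aldehyde with a chain of three carbons. C5 is the aldehyde carbon: it bears one hydrogen, a methylene group and a double bond to O8, and O8 carries no hydrogen. The methylene group links C5 to the end carbon of the chain, which bears two fluorines and one hydrogen. No bond to the methylene group or to the end carbon forms or breaks. Both molecules are neutral as drawn, and neither has a ring.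

Which hydrogen goes where? H3 starts on C3 and ends on C5, so a carbon hands a hydrogen to a carbon. H9 starts on O9 and ends on O8, so an oxygen hands a hydrogen to an oxygen.

What becomes of the two carbon-oxygen bonds? C3-O9 rises to a double bond. C5-O8 drops to a single bond.

What is new in the products? One is formaldehyde, with two hydrogens on C3 and none on O9. The other is a primary alcohol, in which C5 bears the former H3 beside its original hydrogen and O8 bears the former H9.

The geometries come from B3LYP-D3(BJ)/def2-SVP; the barriers, electronic energies in the gas phase, count from the separated molecules. From M06-2X/def2-TZVP to ωB97M-V/def2-TZVP this step's barrier goes from 28.4 kcal/mol to 30.0 kcal/mol: by +1.6 kcal/mol. The class's own record, 92 steps computed alike: a median move of +1.3 kcal/mol, eight of ten from +0.9 kcal/mol to +1.6 kcal/mol: this step lies at the upper edge of that span. For a next step of this class computed alike: add the class's median to the barrier at M06-2X/def2-TZVP and allow for 0.4 kcal/mol: in eight of ten or more of these steps the sum lay that near the barrier at ωB97M-V/def2-TZVP. On this step itself 28.4 kcal/mol with the median added gives 29.7 kcal/mol, 0.3 kcal/mol from the 30.0 kcal/mol at ωB97M-V/def2-TZVP: within that allowance; with nothing added the two barriers lie 1.6 kcal/mol apart; this step is one of the 92 steps counted.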